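Which bonds change in the step `N#[C:1][CH2:2][C@H:8](N)[NH:6]N>>N[CH:8]=[CH2:2].N#[C:1][NH:6]N`, and how high is its barrier?

The reacting atoms C1, C2, C8 and N6 form a ring of four atoms at the saddle point. The steps classed with this one are steps that start from one molecule, taken from two public data sets and computed anew; they share one pattern of bonds with it: a carbon-nitrogen bond forms, a carbon-carbon bond breaks, a carbon-nitrogen bond breaks and a carbon-carbon single bond becomes a double bond. For the class it counts which bonds change and which of them share an atom, nothing else in the molecule; no member has more than 10 non-hydrogen atoms.

The reactant `N#[C:1][CH2:2][C@H:8](N)[NH:6]N` has a chain of three carbons. C1 is the carbon of a cyano group, triple-bonded to its nitrogen and single-bonded to C2. C2 is a methylene carbon with two hydrogens, and it links C1 to C8. C8 is a stereocentre and carries one hydrogen, an amino group and N6. N6 carries one hydrogen and a terminal amino group, and the two nitrogens form a hydrazine unit on C8. In the reactant, C1 and N6 are linked only through C2 and C8.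

N6-C1 forms, joining the cyano carbon to the inner nitrogen of the hydrazine unit. C2-C1 breaks, which takes the cyano group off the chain, and C8-N6 breaks, which takes the hydrazine unit off C8. C8-C2 rises to a double bond. One molecule gives two: `[CH2:2]=[CH:8]N`, with the new double bond between C8, which bears the amino group and one hydrogen, and C2, which bears two hydrogens; and `N#[C:1][NH:6]N`, in which N6 bears the cyano group, one hydrogen and the amino group.

In this class one molecule passes through the saddle point; its barriers here are measured from the minimum at the reactant end of the path, at B3LYP-D3(BJ)/def2-SVP, on that level's own geometries and harmonic frequencies, the gas ideal at 1 atm, 298.15 K. A Gibbs free energy of activation adds to the electronic barrier the changes in zero-point energy, thermal enthalpy and, times minus the temperature, entropy. In free energy the barrier of this step reads 59.1 kcal/mol, in electronic energy 61.6 kcal/mol: they differ by the correction, -2.5 kcal/mol. One molecule keeps its translation and nearly all its rotation: the entropy term alone comes to -0.2 kcal/mol. Over 387 counted steps of the class: a median correction of -1.9 kcal/mol, -3.4 kcal/mol to -0.8 kcal/mol for four in five; this step's correction lies inside that range. Taking 1.9 kcal/mol off the electronic barrier of each of these steps gave the one in free energy to within 1.5 kcal/mol in at least four cases in five: the margin to keep. 61.6 kcal/mol less 1.9 kcal/mol leaves 59.7 kcal/mol; computed: 59.1 kcal/mol; the gap, 0.6 kcal/mol, lies inside the margin.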